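`C/[N:8]=[C:7](C)/[CH:6]=[C:9](/[N+](=O)[O-])[CH3:5]`

The drawn reactant places a methyl carbon, C5, on C9, and C9 also bears the nitro group. C9 is double-bonded to C6, and C6 is joined to C7. C7 bears another methyl group and is double-bonded to N8, which carries a methyl group of its own and a lone pair. H5 is one of the hydrogens on C5. The reaction as drawn is `C/[N:8]=[C:7](C)/[CH:6]=[C:9](/[N+](=O)[O-])[CH3:5]>>C[NH:8]/[C:7](C)=[CH:6]\[C:9]([N+](=O)[O-])=[CH2:5]`. As drawn, from left to right, this step is a [1,5] sigmatropic shift of hydrogen from a methyl group, cis to the imine carbon and facing the lone pair of nitrogen, to the nitrogen of a 1-azadiene, giving a dienamine. Reading across the arrow, the H5-N8 bond forms and the H5-C5 bond breaks. C5-C9 rises to a double bond and C6-C7 rises to a double bond, while C9-C6 drops to a single bond and C7-N8 drops to a single bond.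

How high should this step be, and where should it end? The forecaster reasoned that the chain would be reluctant to fold far enough for H5 to bridge C5 and N8. It reasoned that the nitro group on C9 should acidify the hydrogens on C5, and that the basic nitrogen should give the transfer some proton-transfer character. The forecaster expected these two features to bring the barrier below that of an all-carbon chain. For the energy of the step, the forecaster reasoned that turning an imine into an enamine would cost energy. It expected the loss of the trisubstituted nitroalkene to cost a little more. The forecaster argued that donation from the amino nitrogen into the nitro group should recover a share of that cost (a mistaken premise, since the lone pair can spread onto C6 and C5 but not into the nitro group on C9), and it concluded that the step should end mildly uphill.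

What follows is electronic energy at ωB97M-V/def2-TZVP on geometries from B3LYP-D3(BJ)/def2-SVP in the gas phase, with each barrier counted from the reactant at its lowest located minimum, wherever nothing else is named. The calculation gives a barrier of 27.4 kcal/mol in electronic energy above the reactant at its lowest located minimum at ωB97M-V/def2-TZVP//B3LYP-D3(BJ)/def2-SVP in the gas phase. The blind forecast of 32.0 kcal/mol for the barrier in electronic energy above the reactant at its lowest located minimum at ωB97M-V/def2-TZVP//B3LYP-D3(BJ)/def2-SVP in the gas phase turned out 4.6 kcal/mol too high.

That figure is one of several for the same saddle point, and the kind of energy comes first. Zero-point energy is the vibrational energy that a molecule retains even in its lowest vibrational state. Including it yields a barrier of 24.7 kcal/mol in electronic energy with zero-point energy above the reactant at its lowest located minimum at ωB97M-V/def2-TZVP//B3LYP-D3(BJ)/def2-SVP in the gas phase. Enthalpy comes next, with a barrier of 24.0 kcal/mol in enthalpy above the reactant at its lowest located minimum at ωB97M-V/def2-TZVP//B3LYP-D3(BJ)/def2-SVP in the gas phase. The harmonic treatment of free energy brings a barrier of 26.2 kcal/mol in free energy (harmonic, 1 atm) above the reactant at its lowest located minimum at ωB97M-V/def2-TZVP//B3LYP-D3(BJ)/def2-SVP in the gas phase. A change of standard state gives a barrier of 26.2 kcal/mol in free energy (harmonic, 1 M) above the reactant at its lowest located minimum at ωB97M-V/def2-TZVP//B3LYP-D3(BJ)/def2-SVP in the gas phase. Handling the low modes after Grimme gives a barrier of 25.7 kcal/mol in free energy (low modes after Grimme, 1 atm) above the reactant at its lowest located minimum at ωB97M-V/def2-TZVP//B3LYP-D3(BJ)/def2-SVP in the gas phase. With that treatment, the change of standard state gives a barrier of 25.7 kcal/mol in free energy (low modes after Grimme, 1 M) above the reactant at its lowest located minimum at ωB97M-V/def2-TZVP//B3LYP-D3(BJ)/def2-SVP in the gas phase.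

The same geometries can also be taken to other levels. Side by side, the barrier in electronic energy above the reactant at its lowest located minimum in the gas phase, always with the saddle point and the minima on both sides as optimised at B3LYP-D3(BJ)/def2-SVP, comes to 23.4 kcal/mol at B3LYP-D3(BJ)/def2-SVP, 26.6 kcal/mol at M06-2X/def2-TZVP, 26.3 kcal/mol at ωB97X-D/6-311+G(d,p), 25.0 kcal/mol at ωB97X-D/def2-SVP and 27.4 kcal/mol at ωB97M-V/def2-TZVP. Set against the geometry's own level, in electronic energy in the gas phase, the change from B3LYP-D3(BJ)/def2-SVP to M06-2X/def2-TZVP//B3LYP-D3(BJ)/def2-SVP raises the barrier, counted from the reactant at its lowest located minimum, by 3.2 kcal/mol. The two remaining comparisons are of one kind: in electronic energy in the gas phase, the change from B3LYP-D3(BJ)/def2-SVP to ωB97X-D/6-311+G(d,p)//B3LYP-D3(BJ)/def2-SVP raises the barrier, counted from the reactant at its lowest located minimum, by 2.9 kcal/mol, and in electronic energy in the gas phase, the change from B3LYP-D3(BJ)/def2-SVP to ωB97X-D/def2-SVP//B3LYP-D3(BJ)/def2-SVP raises the barrier, counted from the reactant at its lowest located minimum, by 1.6 kcal/mol.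

That leaves the far end of the path. The step ends with a reaction energy that comes to 1.8 kcal/mol in electronic energy between the minima at the two ends of the path at ωB97M-V/def2-TZVP//B3LYP-D3(BJ)/def2-SVP in the gas phase. The calculation also yields a reaction energy that comes to 1.8 kcal/mol in electronic energy between the reactant and the product, each at its lowest located minimum at ωB97M-V/def2-TZVP//B3LYP-D3(BJ)/def2-SVP in the gas phase. The optimised structures give a reaction energy that comes to 0.9 kcal/mol in electronic energy between the minima at the two ends of the path at B3LYP-D3(BJ)/def2-SVP in the gas phase. The blind forecast of 3.0 kcal/mol for the reaction energy in electronic energy between the reactant and the product, each at its lowest located minimum at ωB97M-V/def2-TZVP//B3LYP-D3(BJ)/def2-SVP in the gas phase turned out 1.2 kcal/mol too high, which counts as a hit.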